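In `C[C:1](=[NH:6])[O:9][CH2:8]/[CH:2]=[CH:3]/c1ccoc1>>C[C:1]([NH:6][C@@H:3](c1ccoc1)[CH:2]=[CH2:8])=[O:9]`, N6-C3 has to be made and O9-C8 has to be broken. As drawn, from left to right, this step is a [3,3]-sigmatropic rearrangement of an allylic imidate to an amide (the Overman type). The reactant carries a methyl group on C1, and C1 is bonded to O9 and doubly bonded to N6, which bears one hydrogen. O9 is joined to C8, a methylene carbon, and C8 is joined to C2. C2 and C3 each bear one hydrogen and share a double bond drawn trans, with C8 and the furan ring on opposite sides. That five-membered ring is attached to C3 through a carbon that has no bond to the ring oxygen. In the product, C1-O9 rises to a double bond and N6-C1 drops to a single bond, giving an acetamide with one hydrogen on N6. C8-C2 rises to a double bond and C2-C3 drops to a single bond, and C8 becomes the methylene end of a vinyl group on C3. C3 carries four different partners: N6, C2, the furan ring and one hydrogen. It is a stereocentre, drawn with one defined configuration. A barrier is counted from the reactant at its lowest located minimum; every barrier here is an electronic energy at B3LYP-D3(BJ)/def2-SVP; every structure stays as optimised in the gas phase; a solvent model changes the energy alone. The barrier of this step is 33.8 kcal/mol in the gas phase, 33.6 kcal/mol in a conductor-like polarizable continuum model of toluene, and the shift is -0.2 kcal/mol. Looking at all 395 counted steps of this class, eight of ten shifts lie from -1.7 kcal/mol to -0.2 kcal/mol, around a median of -1.0 kcal/mol; this step is one of the counted; it lies at the upper edge of that span. If a further step of this class is in question, to get the barrier in the conductor-like model of toluene, take 1.0 kcal/mol off the one in the gas phase; the margin on that is 0.8 kcal/mol, the farthest that the span runs from its median; the margin is on the shift alone, not on how true the continuum model is; at 0.8 kcal/mol the margin is over half of the median's 1.0 kcal/mol: the rule says which way the barrier shifts rather than how far. This step's barrier by the rule is 33.8 kcal/mol less 1.0 kcal/mol, which is 32.8 kcal/mol, while the conductor-like model of toluene gives 33.6 kcal/mol, so that 0.8 kcal/mol lies between the two, inside the margin; the barrier in the gas phase, left as it is, lies 0.2 kcal/mol from the value computed in the conductor-like model of toluene: nearer than the rule's estimate.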